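`[H]/N=C(\C)[CH:7](C)[NH2:4].N[C:3]#[N:5]`

Two bonds have to form, C3-H7 and N5-H4, and two have to break, C7-H7 and N4-H4. What do the structures say about them? In `[H]/N=C(\C)[CH:7](C)[NH2:4]`, C7 carries H7, a methyl group, the imine carbon and the nitrogen N4, and N4 carries H4. In `[N:5]#[C:3]N`, C3 is joined to an amino group and, by a triple bond, to N5. So H7 has to pass from C7 to C3, and H4 from N4 to N5, in the same step. C7-N4 rises to a double bond, and the triple bond C3-N5 becomes a double bond. The products as drawn are `[H]/[N:4]=[C:7](C)\C(C)=N\[H]` and `[H]/[N:5]=[CH:3]/N`. At the saddle point the reacting atoms form a ring of six atoms: C7, H7, C3, N5, H4 and N4.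

A sceptic asks of any barrier where its geometries came from. The saddle point and the minima on both sides were optimised at B3LYP-D3(BJ)/def2-SVP. The levels B3LYP/def2-SVP, M06-2X/def2-TZVP and ωB97M-V/def2-TZVP are single points on those geometries. Two things have to be known. How far does the barrier of this one saddle point differ from level to level? And how high does it stand at each? First the convention: the level is B3LYP-D3(BJ)/def2-SVP in the gas phase and the energies are given in electronic energy, unless something else is named; a barrier is counted from the separated molecules.

Begin with the dispersion term, the first thing to test: at B3LYP-D3(BJ)/def2-SVP, in electronic energy, the D3(BJ) dispersion term lowers the barrier, counted from the separated molecules, by 5.3 kcal/mol. What happens at a level with another name and another basis set? For the next one on the list, going from B3LYP-D3(BJ)/def2-SVP to M06-2X/def2-TZVP//B3LYP-D3(BJ)/def2-SVP, in electronic energy in the gas phase, raises the barrier, counted from the separated molecules, by 13.5 kcal/mol. One level remains to be tested, and for it, going from B3LYP-D3(BJ)/def2-SVP to ωB97M-V/def2-TZVP//B3LYP-D3(BJ)/def2-SVP, in electronic energy in the gas phase, raises the barrier, counted from the separated molecules, by 13.6 kcal/mol.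

A shift alone leaves open how high the barrier stands at each level. Level by level, then, on the geometries optimised at B3LYP-D3(BJ)/def2-SVP, the saddle point's and those of the minima on both sides, the barrier in electronic energy above the separated molecules in the gas phase comes to 25.0 kcal/mol at B3LYP-D3(BJ)/def2-SVP, 30.3 kcal/mol at B3LYP/def2-SVP, 38.5 kcal/mol at M06-2X/def2-TZVP and 38.6 kcal/mol at ωB97M-V/def2-TZVP.

The sceptic has one more thing to ask: what is the balance between the two sides of the step, and does it depend on the level? The geometry's own level has a reaction energy in electronic energy between the separate, relaxed molecules of the two sides at B3LYP-D3(BJ)/def2-SVP in the gas phase that comes to -2.7 kcal/mol. Next comes a reaction energy in electronic energy between the separate, relaxed molecules of the two sides at B3LYP/def2-SVP//B3LYP-D3(BJ)/def2-SVP in the gas phase that comes to -3.2 kcal/mol. The third entry is a reaction energy in electronic energy between the separate, relaxed molecules of the two sides at M06-2X/def2-TZVP//B3LYP-D3(BJ)/def2-SVP in the gas phase that comes to 1.0 kcal/mol. The calculation closes with a reaction energy in electronic energy between the separate, relaxed molecules of the two sides at ωB97M-V/def2-TZVP//B3LYP-D3(BJ)/def2-SVP in the gas phase that comes to -0.5 kcal/mol.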